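`C/[N:6]=[CH:1]/[CH:7]=[C:8](/C(F)(F)F)[O:4][SiH:5](C)C`

On the left, a dimethylsilyl group sits on O4, and O4 sits on C8, which also carries a trifluoromethyl group: `C/[N:6]=[CH:1]/[CH:7]=[C:8](/C(F)(F)F)[O:4][SiH:5](C)C>>C[N:6](/[CH:1]=[CH:7]\[C:8](C(F)(F)F)=[O:4])[SiH:5](C)C`. The step drawn here, read from left to right, is a 1,5-shift of a silyl group from oxygen to nitrogen. The reactant is an open chain. N6 carries a methyl group and is double-bonded to C1, C1 is singly bonded to C7, and C7 is double-bonded to C8. C1 and C7 each carry one hydrogen. Si5 carries two methyl groups and one hydrogen besides its bond to O4. At silicon, N6-Si5 forms and O4-Si5 breaks. Along the chain, C1-C7 rises to a double bond and C8-O4 rises to a double bond, while N6-C1 drops to a single bond and C7-C8 drops to a single bond. The product is a ketone: O4 is now a carbonyl oxygen on C8, and N6 bears the methyl group, the silyl group and C1. Electronic energies in the gas phase, barriers from the reactant at its lowest located minimum; both levels on geometries from B3LYP-D3(BJ)/def2-SVP. At B3LYP-D3(BJ)/def2-SVP this step's barrier is 4.6 kcal/mol, at ωB97M-V/def2-TZVP 5.3 kcal/mol: a move by +0.7 kcal/mol. That move has a median of +0.2 kcal/mol in its class (64 steps computed alike) and runs from -0.7 kcal/mol to +2.1 kcal/mol in eight of ten: this step lies inside that span. A small median move, +0.2 kcal/mol: the allowance is what to mind; for a next step of this class computed alike, add the class's median to its barrier at B3LYP-D3(BJ)/def2-SVP and allow 1.9 kcal/mol either way for the barrier at ωB97M-V/def2-TZVP: of the steps counted, eight of ten or more bear that out. With nothing added this step's barriers at B3LYP-D3(BJ)/def2-SVP and at ωB97M-V/def2-TZVP lie 0.7 kcal/mol apart; the sum with the median, 4.8 kcal/mol, is 0.5 kcal/mol off, within the allowance. This step is one of the 64 steps counted.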